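Question: along what path does `[cH:7]1[cH:5][n:9][n:2][cH:3][n:11]1.CC/[CH:8]=[CH:6]/C>>CC[C@@H:8]1[C@H:3]2[N:2]=[N:9][C@H:5]([CH:7]=[N:11]2)[C@H:6]1C` run, and how high is its barrier?

Answer: In the ring, C3 sits between the two nitrogens N2 and N11, while C5 has N9 on one side and C7 on the other. On the alkene, C8 bears the ethyl group and C6 bears the methyl group. Two bonds form, C5-C6 and C3-C8, each joining a ring carbon to an alkene carbon. C6-C8 drops to a single bond, and the drawn bicyclic product has a double bond at N9-N2 and another at C7-N11. As drawn, from left to right, this step is a Diels-Alder reaction of an azine with an alkene.

The forecaster reasoned that the three ring nitrogens would make the ring electron poor. It thought that the alkene would be a weak donor, with only an ethyl and a methyl group to offer. The forecaster concluded that this weak match would leave a barrier that is still reachable. C3 was expected to be the most electrophilic ring carbon, and C8 was expected to be the more nucleophilic alkene carbon. The forecaster inferred that C3-C8 would run ahead and that C5-C6 would lag. Both bonds should still form in the same transition state, so the path should run in one stage with no zwitterion on the way. The forecaster judged from the expected barrier and reaction energy that the transition state would be central.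

Turning to the calculation, unless something else is named, an energy here is an electronic energy at B3LYP-D3(BJ)/def2-SVP in the gas phase and a barrier is counted from the complex of the two partners. Charges are IAO charges and bond orders are Wiberg bond orders in the IAO basis. For the pair C5-C6 and C3-C8, 3% of the way along the stretch of the path in which the bonds change, the electronic energy at B3LYP-D3(BJ)/def2-SVP in the gas phase lies 11.0 kcal/mol above the complex of the two partners; C5-C6 measures 2.67 Å (bond order 0.05), C3-C8 measures 2.60 Å (0.06).

Where does the transition state lie? The transition state comes at 53% of the stretch of the path in which the bonds change. The blind forecast that the transition state would be central holds: at the transition state the two forming bonds stand, on average, at 42% of their change in bond order; under 40% counts as early and over 60% as late, so it is central; the per cent of the stretch measures something else, the place on the way.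

Do C5-C6 and C3-C8 change together or one after the other? The blind forecast that C3-C8 would change before C5-C6 along the path does not hold: along the path C3-C8 and C5-C6 change together. In detail, C3-C8 reaches half of its change at 58% of the stretch of the path in which the bonds change, and C5-C6 reaches half of its change at 60% of that stretch. As for the shape of the path, the blind forecast that the path would run in one stage holds: along the path the bonds change in one stage.

The climb to the transition state comes out as a barrier of 25.0 kcal/mol at ωB97M-V/def2-TZVP//B3LYP-D3(BJ)/def2-SVP in the gas phase, in electronic energy, above the complex of the two partners. On the path itself, the calculation finds a barrier of 23.2 kcal/mol at B3LYP-D3(BJ)/def2-SVP in the gas phase, in electronic energy, above the complex of the two partners. The blind forecast of 26.0 kcal/mol for the barrier in electronic energy above the complex of the two partners at B3LYP-D3(BJ)/def2-SVP in the gas phase came out 2.8 kcal/mol too high.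

Then, for C5-C6 and C3-C8, 74% of the way along the stretch of the path in which the bonds change, the electronic energy at B3LYP-D3(BJ)/def2-SVP in the gas phase lies 16.6 kcal/mol above the complex of the two partners; C5-C6 measures 1.96 Å (bond order 0.66), C3-C8 measures 1.90 Å (0.68). The path goes on beyond the point at 74% of that stretch: the energy there is still 25.1 kcal/mol above the minimum at the product end of the path. The calculation puts the step at a reaction energy of -8.5 kcal/mol at B3LYP-D3(BJ)/def2-SVP in the gas phase, in electronic energy, between the minima at the two ends of the path. This step's reaction energy is better taken from ωB97M-V/def2-TZVP, which on the same geometries gives -14.3 kcal/mol.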